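Two aryl groups sit on the reacting atoms in `Fc1ccc(-[c:3]2[n:7][n:6][n:1](-c3ccccc3)[n:5]2)cc1>>Fc1ccc([C:3]#[N+:5][N-:1]c2ccccc2)cc1.[N:7]#[N:6]`: a fluorophenyl group on C3 and a phenyl group on N1. N5 stands between these two atoms, and N6 and N7 complete the ring on the other side. The bonds C3-N7 and N1-N6 break, and N6 and N7 leave as dinitrogen. C3, N5 and N1 remain as an open chain that carries both aryl groups.

As drawn, from left to right, this step is a loss of dinitrogen from a 2,5-disubstituted tetrazole to a nitrile imine.

The forecaster reasoned that breaking two ring bonds and giving up the delocalised ring would cost a great deal. It expected the payback to come mainly from the triple bond of dinitrogen and the carbon-nitrogen triple bond of the dipole. The forecaster argued that the aryl groups should lower the barrier somewhat by stabilising the developing dipole. For the overall balance, the forecaster judged the nitrile imine to be a high-energy, charge-separated species. It expected the reaction to be uphill, with aryl conjugation keeping the cost from being worse.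

The question of height now needs a convention: the level is ωB97M-V/def2-TZVP//B3LYP-D3(BJ)/def2-SVP in the gas phase and the energies are given in electronic energy, unless something else is named; a barrier is counted from the reactant at its lowest located minimum. On this count, the step has a barrier in electronic energy above the reactant at its lowest located minimum at ωB97M-V/def2-TZVP//B3LYP-D3(BJ)/def2-SVP in the gas phase that comes to 47.7 kcal/mol. The blind forecast of 42.0 kcal/mol for the barrier in electronic energy above the reactant at its lowest located minimum at ωB97M-V/def2-TZVP//B3LYP-D3(BJ)/def2-SVP in the gas phase lies 5.7 kcal/mol under the calculated value.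

The minimum at the reactant end of the path offers a second starting point, and from it the step shows a barrier in electronic energy above the minimum at the reactant end of the path at ωB97M-V/def2-TZVP//B3LYP-D3(BJ)/def2-SVP in the gas phase that comes to 47.8 kcal/mol.

The level of theory is the next thing to vary. Keeping the structures of the saddle point and of the minima on both sides as B3LYP-D3(BJ)/def2-SVP gave them, the barrier in electronic energy above the reactant at its lowest located minimum in the gas phase is 39.2 kcal/mol at B3LYP-D3(BJ)/def2-SVP, 45.6 kcal/mol at M06-2X/6-311+G(d,p), 46.1 kcal/mol at M06-2X/def2-TZVP, 45.4 kcal/mol at PBE0-D3(BJ)/def2-TZVP and 47.7 kcal/mol at ωB97M-V/def2-TZVP. The same comparison can also be put as a shift for each level. In electronic energy in the gas phase, the change from B3LYP-D3(BJ)/def2-SVP to M06-2X/6-311+G(d,p)//B3LYP-D3(BJ)/def2-SVP raises the barrier, counted from the reactant at its lowest located minimum, by 6.5 kcal/mol. In electronic energy in the gas phase, the change from B3LYP-D3(BJ)/def2-SVP to M06-2X/def2-TZVP//B3LYP-D3(BJ)/def2-SVP raises the barrier, counted from the reactant at its lowest located minimum, by 6.9 kcal/mol. In electronic energy in the gas phase, the change from B3LYP-D3(BJ)/def2-SVP to PBE0-D3(BJ)/def2-TZVP//B3LYP-D3(BJ)/def2-SVP raises the barrier, counted from the reactant at its lowest located minimum, by 6.2 kcal/mol.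

What remains is where the step leads. The path ends with a reaction energy in electronic energy between the minima at the two ends of the path at ωB97M-V/def2-TZVP//B3LYP-D3(BJ)/def2-SVP in the gas phase that comes to 22.1 kcal/mol. The geometry's own level gives a reaction energy in electronic energy between the minima at the two ends of the path at B3LYP-D3(BJ)/def2-SVP in the gas phase that comes to 19.2 kcal/mol. The free molecules show a reaction energy in electronic energy between the separate, relaxed molecules of the two sides at ωB97M-V/def2-TZVP//B3LYP-D3(BJ)/def2-SVP in the gas phase that comes to 24.1 kcal/mol. The blind forecast of 18.0 kcal/mol for the reaction energy in electronic energy between the separate, relaxed molecules of the two sides at ωB97M-V/def2-TZVP//B3LYP-D3(BJ)/def2-SVP in the gas phase lies 6.1 kcal/mol under the calculated value.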